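In `O=[C:4]=[CH:5]Br.O=[N+]([O-])c1cccc([CH:3]=[O:7])c1>>O=[N+]([O-])c1cccc([C@@H:3]2[C@H:5](Br)[C:4](=O)[O:7]2)c1`, the groups at the reacting atoms can be read off the structures. The ketene `O=[C:4]=[CH:5]Br` contains a cumulated chain of oxygen, C4 and C5: C4 carries the doubly bonded oxygen and is also doubly bonded to C5, and C5 carries one bromine atom and one hydrogen atom. The aldehyde `O=[N+]([O-])c1cccc([CH:3]=[O:7])c1` has its carbonyl group on a benzene ring: C3 carries one hydrogen atom and the ring, and O7 is the carbonyl oxygen. A nitro group stands on the same ring, meta to the ring carbon that bears C3. As drawn, from left to right, this step is a [2+2] cycloaddition of a ketene with a carbonyl compound to a beta-lactone.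

Two bonds form in this step. C5-C3 is a new carbon-carbon bond, which joins the bromine-bearing carbon of the ketene to the aldehyde carbon. C4-O7 is a new carbon-oxygen bond, which joins the central ketene carbon to the aldehyde oxygen. The ketene bond C5-C4 drops to a single bond, and the carbonyl bond C3-O7 drops to a single bond. The carbon-bromine bond, the aromatic ring and the nitro group stand unchanged as drawn. The product `O=[N+]([O-])c1cccc([C@@H:3]2[C@H:5](Br)[C:4](=O)[O:7]2)c1` contains a new four-membered ring of C3, C5, C4 and O7. In it, C4 keeps its doubly bonded oxygen outside the ring, C5 bears bromine and hydrogen, and C3 bears hydrogen and the nitro-substituted ring. C3 and C5 are now stereocentres, each drawn with a defined configuration.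

On geometries from B3LYP-D3(BJ)/def2-SVP throughout: electronic energies in the gas phase, with barriers from the separated molecules. Between B3LYP/def2-SVP and B3LYP-D3(BJ)/def2-SVP this step's barrier moves by -6.2 kcal/mol: from 20.7 kcal/mol to 14.5 kcal/mol. Of its class 357 steps are computed alike: for them that move has a median of -5.8 kcal/mol, and eight of ten lie between -7.6 kcal/mol and -4.4 kcal/mol: this step lies inside that span. For a next step of this class computed alike: add the class's median to the barrier at B3LYP/def2-SVP and allow for 1.8 kcal/mol: so near the sum came to the barrier at B3LYP-D3(BJ)/def2-SVP in eight of ten or more of these steps. For this step the sum is 14.9 kcal/mol and the barrier at B3LYP-D3(BJ)/def2-SVP 14.5 kcal/mol: 0.4 kcal/mol apart, within the allowance.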